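The bonds that have to be made and broken can be read from the labels of the step as drawn: `COC[C@@H:2]1[CH:8]=[C:7](C)[O:5]1>>COC/[CH:2]=[CH:8]\[C:7](C)=[O:5]`. The step drawn here, read from left to right, is a four-electron ring opening of a 2H-oxete.

The reactant, `COC[C@@H:2]1[CH:8]=[C:7](C)[O:5]1`, is a four-membered ring of one oxygen and three carbons. Around the ring, O5 is bonded to C2 and to C7, C7 is joined to C8 by the ring's double bond, and C8 closes the circuit through its single bond to C2. O5 therefore stands between two different kinds of carbon: C2 is saturated, and C7 belongs to the double bond. C2 is the stereocentre of the molecule, and outside the ring it bears a hydrogen and a methoxymethyl group. C7 bears a methyl group and C8 bears a hydrogen. The ether oxygen of the methoxymethyl group carries no label and stands apart from the bonds that change.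

O5-C2 breaks, and this is the one bond lost outright; it is the bond that opens the ring. No bond appears between atoms that were unbonded in the reactant, and the other three changes lie on pairs already joined. O5-C7 rises to a double bond, C8-C2 rises to a double bond, and C7-C8 drops to a single bond.

The product, `COC/[CH:2]=[CH:8]\[C:7](C)=[O:5]`, is an open-chain methyl ketone with O5 as its carbonyl oxygen. Its new carbon-carbon double bond is drawn cis, with the ketone carbon on C8 and the methoxymethyl group on C2 on the same side, and C2 is a stereocentre no longer.

Counted from the reactant at its lowest located minimum; in this class one molecule passes through the saddle point; all at B3LYP-D3(BJ)/def2-SVP in the gas phase, the geometries and harmonic frequencies too. Added here is the change in zero-point energy, the energy that a molecule's vibrations keep even at absolute zero. In electronic energy 27.6 kcal/mol, with zero-point energy 25.8 kcal/mol: this reaction's correction comes to -1.8 kcal/mol. In the 212 reactions counted for this class the median correction is -1.8 kcal/mol, four in five from -2.0 kcal/mol to -1.3 kcal/mol. For a further reaction of the class: its electronic barrier less 1.8 kcal/mol, margin 0.5 kcal/mol: enough in at least four of five counted reactions. For this reaction the median correction gives 25.8 kcal/mol, the computed barrier 25.8 kcal/mol: a gap of 0.0 kcal/mol, inside the margin.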